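`C[C:9](=[O:6])/[CH:1]=[CH:7]\[O:3][C:2](=O)c1ccc(Br)cc1>>C/[C:9]([O:6][C:2](=O)c1ccc(Br)cc1)=[CH:1]/[CH:7]=[O:3]`

`C[C:9](=[O:6])/[CH:1]=[CH:7]\[O:3][CH:2]=O>>C/[C:9]([O:6][CH:2]=O)=[CH:1]/[CH:7]=[O:3]`

Taken from left to right as drawn, the one reaction is a 1,5-shift of an acyl group between the two oxygens of an enol ester of a 1,3-dicarbonyl compound and so is the other.

Same in both reactions: the chain of labelled atoms, with a methyl group on C9, C9 bonded to C1, C1 bonded to C7, O6 on C9, O3 on C7, and the acyl carbon C2 with its own carbonyl oxygen. The labels mean the same thing in the 4-bromophenyl member and the hydrogen member, so one description of the drawing covers both. Left-hand side: a ketone at C9 with O6 as its oxygen, a double bond between C1 and C7, and O3 linking C7 to C2. Right-hand side: O6 links C9 to C2, and C7 is an aldehyde carbon with O3 as its oxygen. Bond changes for both reactions: O6-C2 forms and O3-C2 breaks. O6-C9 drops to a single bond, C9-C1 rises to a double bond, C1-C7 drops to a single bond, and C7-O3 rises to a double bond.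

The one changed group is the substituent on C2: a 4-bromophenyl ring in the 4-bromophenyl member, a hydrogen in the hydrogen member. On each side it sits directly on C2, an atom whose bonds change. Its neighbour through C2 is O3 on the left and O6 on the right. The bromine stands on the ring carbon para to the one bonded to C2.

The same structures, those optimised at B3LYP-D3(BJ)/def2-SVP, are used at both levels; two reaction energies within 1.0 kcal/mol of each other are too close to call; otherwise the more negative one is named as the lower; one definition serves both members: right-hand side less left-hand side, taken between the reactant and the product, each at its lowest located minimum; neither the kind of energy nor the medium changes: each number is an electronic reaction energy in the gas phase. At M06-2X/def2-TZVP, 5.3 kcal/mol is computed as the reaction energy of the 4-bromophenyl member, 2.8 kcal/mol as that of the hydrogen member; the hydrogen member's reaction energy is the lower of the two, by 2.5 kcal/mol. Taken at ωB97M-V/def2-TZVP, the reaction energy is 5.5 kcal/mol in the 4-bromophenyl member's case and 2.7 kcal/mol in the hydrogen member's; the hydrogen member's reaction energy is the lower of the two, by 2.8 kcal/mol. The hydrogen member's reaction energy less the 4-bromophenyl member's equals the energy of an exchange on paper, in which the hydrogen member's reaction runs forwards and the 4-bromophenyl member's backwards. Between M06-2X/def2-TZVP and ωB97M-V/def2-TZVP the shifts in reaction energy are +0.2 kcal/mol for the 4-bromophenyl member, -0.1 kcal/mol for the hydrogen member; that takes the difference from -2.5 kcal/mol to -2.8 kcal/mol: a change of 0.3 kcal/mol. From 234 reactions of this class 310 pairs were formed and counted: the median shift of a reaction energy is 0.1 kcal/mol in size, the median change of a difference 0.2 kcal/mol; eight in ten differences change by 0.3 kcal/mol or less; for the 93 pairs that can be ranked at M06-2X/def2-TZVP, the ranking at ωB97M-V/def2-TZVP is the same in 84, reversed in none and too close to call in 9; that count includes this pair. On a further pair from this class, the difference at M06-2X/def2-TZVP is kept as the estimate at ωB97M-V/def2-TZVP, with 0.3 kcal/mol either way covering eight cases out of ten; of the 93 ranked pairs the ranking survives in 84; for a single reaction energy the median shift, 0.1 kcal/mol, is not above the 0.2 kcal/mol by which a difference changes; the 0.3 kcal/mol reflects how the differences scatter, not how accurate either level is. This pair's own difference changes by 0.3 kcal/mol between the two settings, within the rule's 0.3 kcal/mol; at M06-2X/def2-TZVP as at ωB97M-V/def2-TZVP, the lower reaction energy belongs to the hydrogen member.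

How often such an estimate holds was counted on some computed cases of the class; for further cases it may hold less often.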